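Let us put `O=[CH:8][O:6][NH:5][NH2:1]` on the board and read it as drawn. N1 is the terminal amino nitrogen, bonded to N5. N5 bears one hydrogen and is bonded to O6. O6 in turn carries the formyl group, whose carbon is C8, and C8 has a carbonyl oxygen and one hydrogen. The chain thus reads N1, N5, O6, C8. The products are `[O:6]=[NH:5]` and `O=[CH:8][NH2:1]`.

Which bonds have to change? N1-C8 forms. C8-O6 breaks, and N5-N1 breaks as well. N5-O6 rises to a double bond in the drawn product. N1 and C8 are the two termini of a chain of four atoms, so the reacting atoms form a ring of four atoms at the saddle point.

What would one expect with only these drawings in hand? The forecaster reasoned that a four-membered ring forces poor overlap, and it reasoned that C8 has to accept N1 while two other bonds loosen. The forecaster thought that a weak nitrogen-nitrogen bond and the growing double-bond character at O6 would reduce the cost. On that balance it expected the climb to remain considerable. For the geometry, the forecaster argued that the amino nitrogen should add readily to the carbonyl carbon, which could take on tetrahedral character. It expected a fair share of the nitrogen-nitrogen bond to remain at the saddle point, while the new carbon-nitrogen bond should stand close to its amide length.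

Now the picture at the saddle point itself. The calculation gives 1.59 Å for N1-C8 and 2.01 Å for C8-O6 and 1.67 Å for N5-N1 at the transition state. On the new bond: the forecast of 1.55 Å for N1-C8 came out 0.04 Å too short, which counts as a hit. On the nitrogen-nitrogen bond: the forecast of 1.75 Å for N5-N1 came out 0.08 Å too long, which counts as a hit.

Lengths alone do not tell us each bond's share of its change, so we turn to bond orders. A word on terms: by bond order is meant the Wiberg bond order in the IAO basis, by charge the IAO charge, at B3LYP-D3(BJ)/def2-SVP on the data set's geometries. The calculation shows N1-C8 with a bond order of 0.77 at the transition state and N5-N1 with a bond order of 0.73. For these two we find that N1-C8 has made 61% of its change in bond order, and N5-N1 has made 33% of its change in bond order. On which of the two is further along: the blind forecast that N1-C8 would be further along than N5-N1 at the transition state holds: N1-C8 is further along than N5-N1 at the transition state.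

What about the carbon-oxygen bond? The calculation gives C8-O6 with a bond order of 0.31 at the transition state, and C8-O6 has made 72% of its change in bond order. Set beside the other breaking bond, at the transition state, N5-N1 is less advanced than C8-O6. The fourth edge of the ring appears as N5-O6 with a bond order of 1.24 at the transition state.

Where does the charge sit in this ring? The calculation puts O6 with a charge of -0.50 e next to C8 with a charge of 0.34 e.

Does the saddle point look like one side or the other? The calculation says that on average the three forming and breaking bonds stand at 55% of their change in bond order, and this is a central transition state.

Only now do we ask about energies, and we fix the convention beforehand: unless something else is named, an energy here is an electronic energy at B3LYP-D3/TZVP in the gas phase, and a barrier is counted from the reactant as the data set optimised it on its own. The energies are the RGD1 data set's own, at B3LYP-D3/TZVP; the set assigned the saddle point to this reaction with a trained classifier and reports no path followed from it at a DFT level; bond orders and charges are ours, at B3LYP-D3(BJ)/def2-SVP on the data set's geometries.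

How high is the climb? The calculation gives a barrier of 57.3 kcal/mol in electronic energy at B3LYP-D3/TZVP in the gas phase (above the reactant as the data set optimised it on its own). On that height: the blind forecast of 37.0 kcal/mol for the barrier in electronic energy at B3LYP-D3/TZVP in the gas phase (above the reactant as the data set optimised it on its own) came out 20.3 kcal/mol too low.

How do the two sides compare? The calculation gives a reaction energy of 11.5 kcal/mol in electronic energy at B3LYP-D3/TZVP in the gas phase (between the molecules of the two sides, each as the data set optimised it on its own). For the way back, from the two products, it gives a reverse barrier of 45.9 kcal/mol in electronic energy at B3LYP-D3/TZVP in the gas phase (above the separate products, each as the data set optimised it on its own).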